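`FC(F)(F)[C:8]([CH:2]=[CH2:1])=[CH2:5].CN(C)C(=O)C[CH:3]=[O:7]`

What does changing the group on C8 do to the barrier when this diene adds across the aldehyde?

Let us start from the drawing, with the trifluoromethyl member as our example: `FC(F)(F)[C:8]([CH:2]=[CH2:1])=[CH2:5].CN(C)C(=O)C[CH:3]=[O:7]>>CN(C)C(=O)C[C@@H:3]1[CH2:5][C:8](C(F)(F)F)=[CH:2][CH2:1][O:7]1`. Look first at what sits on and beside the reacting atoms. The aldehyde `CN(C)C(=O)C[CH:3]=[O:7]` has a single hydrogen on its carbonyl carbon C3, and next to C3 stands a methylene group that leads on to the dimethylamide group. The diene `[CH2:1]=[CH:2][C:8](=[CH2:5])C(F)(F)F` has two reacting ends, C5 and C1, and both are methylene ends. C5 is bonded directly to C8, the carbon that carries the varied group. C1 is bonded to C2, which carries one hydrogen. The group therefore sits one bond away from C5 and two bonds away from C1, while C8 itself gains no new bond partner.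

Now read across the arrow. Two bonds form in every member: C5-C3 forms, and C1-O7 closes the ring. The drawn product ring has six atoms: C3, C5, C8, C2, C1 and O7. In the drawing, C3-O7, C5-C8 and C2-C1 each drop to a single bond, and C8-C2 rises to a double bond. The varied group ends up on that double bond, inside the new ring.

The aldehyde stays the same throughout, and only the diene changes. The trifluoromethyl member uses `[CH2:1]=[CH:2][C:8](=[CH2:5])C(F)(F)F`, the formyl member `[CH2:1]=[CH:2][C:8](=[CH2:5])C=O`, the fluoro member `[CH2:1]=[CH:2][C:8](=[CH2:5])F` and the chloro member `[CH2:1]=[CH:2][C:8](=[CH2:5])Cl`. You can sort these into two pairs. Two groups reach C8 through a carbon atom: the trifluoromethyl group, whose carbon bears three fluorines, and the formyl group, whose carbon is doubly bonded to oxygen. In the other pair a single halogen atom sits directly on C8. Of the four, the formyl group alone brings a double bond of its own, attached directly to C8.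

What would someone make of this from the structures alone? The forecaster reasoned that the barrier would depend on how well the diene could pass electron density to the carbonyl carbon C3. It expected that a group on C8 able to donate into C5 and to support positive character at C8 would bring the barrier down. The forecaster argued that a withdrawing group would push the barrier up. It thought that the fluoro and chloro groups would both help, since each could donate from exactly that position. The forecaster judged that chlorine would withdraw less and would be more polarizable, and that the diene would stay richer in electrons. It expected that the chloro member would have the lowest barrier and the fluoro member the next. The forecaster reasoned that the formyl group would pull electron density out of the diene and would destabilize positive character at C8. It expected that the formyl barrier would stand clearly above the two halogen cases. The forecaster assumed that the trifluoromethyl group would withdraw purely by induction, with no conjugated outlet for the charge. It expected that this member would have the highest barrier of the four.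

Now for the energies, with one convention to settle at the start: unless the sentence names something else, read every energy as electronic energy at ωB97M-V/def2-TZVP on geometries from B3LYP-D3(BJ)/def2-SVP in the gas phase and every barrier as measured from the separated molecules. The blind forecast that the barriers would rise in the order the chloro member, the fluoro member, the formyl member and the trifluoromethyl member does not hold: in rising order of the barrier in electronic energy above the separated molecules at ωB97M-V/def2-TZVP//B3LYP-D3(BJ)/def2-SVP in the gas phase: the formyl member, 20.7 kcal/mol, and the chloro member, 21.4 kcal/mol, and the trifluoromethyl member, 21.7 kcal/mol, about the same; the fluoro member, 23.3 kcal/mol. As a single figure, the series covers a range of 2.6 kcal/mol between the lowest and the highest value of the barrier in electronic energy above the separated molecules at ωB97M-V/def2-TZVP//B3LYP-D3(BJ)/def2-SVP in the gas phase in the series. The method that supplied the geometries has a range of 3.3 kcal/mol between the lowest and the highest value of the barrier in electronic energy above the separated molecules at B3LYP-D3(BJ)/def2-SVP in the gas phase in the series.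

What else changes from member to member along with the barrier? Take one quantity at a time, beginning with the energy of the whole reaction. In rising order of the reaction energy in electronic energy between the separate, relaxed molecules of the two sides at ωB97M-V/def2-TZVP//B3LYP-D3(BJ)/def2-SVP in the gas phase: the formyl member, -32.8 kcal/mol, and the trifluoromethyl member, -32.2 kcal/mol, about the same; the chloro member, -30.0 kcal/mol; the fluoro member, -28.9 kcal/mol.

Next come the bonds at the transition state. One word on terms before we read them: by bond order is meant the Wiberg bond order in the IAO basis, by charge the IAO charge, at B3LYP-D3(BJ)/def2-SVP. Seen as a whole, the transition state is central in all four members. The new carbon-oxygen bond offers a direct distance to compare. In rising order of the length of C1-O7 at the transition state: the trifluoromethyl member, 1.98 Å; the chloro member, 2.02 Å, and the formyl member, 2.02 Å, about the same; the fluoro member, 2.08 Å.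

How far has each new bond come? Read the pair member by member, in the order in which we met the groups. With the trifluoromethyl group on C8, C5-C3 stands at 46% of its change in bond order at the transition state of the trifluoromethyl member, and C1-O7 stands at 40% of its change in bond order. Turning to the group with its own double bond, C5-C3 stands at 49% of its change in bond order at the transition state of the formyl member, and C1-O7 stands at 39% of its change in bond order. With fluorine on C8, C5-C3 stands at 50% of its change in bond order at the transition state of the fluoro member, and C1-O7 stands at 33% of its change in bond order. At the transition state of the fluoro member, C5-C3 is further along than C1-O7. One halogen case remains. With chlorine there, C5-C3 stands at 48% of its change in bond order at the transition state of the chloro member, and C1-O7 stands at 37% of its change in bond order.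

Finally, the charges, where the four groups can be set side by side. Begin with C5, the reacting end bonded to C8. In rising order of the charge on C5 at the transition state: the fluoro member, -0.33 e; the chloro member, -0.30 e, and the trifluoromethyl member, -0.29 e, and the formyl member, -0.28 e, about the same. The other atom worth reading is the aldehyde oxygen. The calculation has -0.43 e on O7 at the transition state of the trifluoromethyl member and -0.43 e on O7 at the transition state of the formyl member. Beside them stand -0.47 e on O7 at the transition state of the fluoro member and -0.45 e on O7 at the transition state of the chloro member.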